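`C[C:7](/[CH:8]=[CH:2]/F)=[N+:9]=[N-:1]`

A fluorine sits on C2 and a methyl group on C7 in the reactant `C[C:7](/[CH:8]=[CH:2]/F)=[N+:9]=[N-:1]`, whose diazo group ends in N1. The other side of the step is the product `C[C:7]1=[CH:8][C@@H:2](F)[N:1]=[N:9]1`, a five-membered ring with two nitrogens next to each other.

The step drawn here, read from left to right, is a 1,5-electrocyclisation of a vinyldiazo compound to a 3H-pyrazole.

What is new on the product side? C2-N1 forms, joining the terminal nitrogen to the fluorine-bearing carbon and closing the ring. No connection between two atoms is gone.

Which drawn carbon bonds and nitrogen bonds change their multiplicity? C2-C8 drops to a single bond, C8-C7 rises to a double bond, and C7-N9 drops to a single bond.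

What becomes of the formal charges? The reactant is drawn with a positive charge on N9 and a negative charge on N1, and the product is drawn with neither.

What becomes of C2? In the reactant it is a doubly bonded carbon, with its fluorine drawn trans to C7 across C2-C8. In the product it is a stereocentre, drawn as one enantiomer.

Geometries, harmonic frequencies and energies are all computed at B3LYP-D3(BJ)/def2-SVP in the gas phase; the two reaction energies told here are taken between the reactant and the product, each at its lowest located minimum, as the product side's energy less the reactant side's; throughout this class one molecule becomes another; ideal gases, 1 atm for each species, 298.15 K: so the free energies are defined; the entropy term is the step's change of entropy times minus the temperature, and entropy that is lost gives that term a plus sign. A correction of +2.1 kcal/mol leads from this step's reaction energy of -3.0 kcal/mol in electronic energy to -0.9 kcal/mol in free energy. +1.8 kcal/mol is the entropy term by itself: with the count of molecules unchanged, translation carries over and rotation nearly so; what is left of the correction, +0.3 kcal/mol, is zero-point energy and thermal enthalpy. Over 17,607 computed steps of every class in which one molecule becomes another (up to 26 non-hydrogen atoms), the correction has a median of +0.1 kcal/mol, and four in five lie between -1.6 kcal/mol and +3.1 kcal/mol; for a step whose class is not counted, that gives the rule by the count of molecules: the electronic reaction energy as it stands, margin 3.0 kcal/mol. In this class by itself 99 steps are counted: a median correction of +1.8 kcal/mol, with four in five from +1.0 kcal/mol to +2.4 kcal/mol; this step's own correction lies inside that range. On a further step of the class the estimate of the reaction energy in free energy is its electronic reaction energy plus 1.8 kcal/mol, with a margin of 0.8 kcal/mol (that range's widest reach from the median: at least four in five of the counted corrections are inside that margin); it is the correction's spread that the margin measures: how accurate the reaction energy is at this level is another matter. Worked on this step, the rule by the count of molecules keeps -3.0 kcal/mol; the calculation has -0.9 kcal/mol; the two lie 2.1 kcal/mol apart, inside the count's margin of 3.0 kcal/mol. Worked with the class's median, -3.0 kcal/mol plus 1.8 kcal/mol comes to -1.2 kcal/mol, which lies 0.3 kcal/mol from the computed -0.9 kcal/mol, inside the class's margin of 0.8 kcal/mol; the nearer estimate is the class's. This step's electronic reaction energy is better taken from ωB97M-V/def2-TZVP, which on the same geometries gives -12.7 kcal/mol.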